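`COC[N:2]=[N+:8]=[N-:1].c1cc(C[C:6]#[CH:3])co1>>COC[n:2]1[n:8][n:1][cH:3][c:6]1Cc1ccoc1`

`COC[N:2]=[N+:8]=[N-:1].FC(F)(F)OC[C:6]#[CH:3]>>COC[n:2]1[n:8][n:1][cH:3][c:6]1COC(F)(F)F`

Each of the two reactions drawn here, read from left to right, is a 1,3-dipolar cycloaddition of an azide to an alkyne.

One change between the two structures: on the methylene carbon attached to the alkyne, the 3-furyl member has a furan ring, bonded through a ring carbon that is not next to the ring oxygen, and the trifluoromethoxy member has a trifluoromethoxy group, bonded through its oxygen. Everything else in the drawings is shared. The azide is methoxymethyl azide: N2 carries the methylene of the methoxymethyl group, N8 is the central nitrogen, N1 the terminal one. Each alkyne is terminal: C3 carries the hydrogen, C6 carries the methylene. In both members two bonds form, N2-C6 and N1-C3. No bond breaks as drawn and no atom leaves. The changed group is not on a reacting atom: it sits on the methylene carbon next to C6, and C6 gains a bond. Each product is a triazole, a five-membered ring of three nitrogens and two carbons. Going round it, the atoms run N2, N8, N1, C3, C6. N2 keeps the methoxymethyl group, C3 keeps its hydrogen, and C6 keeps the methylene with the furan ring in the 3-furyl member and the trifluoromethoxy group in the trifluoromethoxy member.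

No lower barrier is named where the two lie within 1.0 kcal/mol; the barriers are told in electronic energy, all of them at B3LYP-D3(BJ)/def2-SVP; either member's barrier starts from the separated molecules; both media are asked on one set of geometries, optimised in the gas phase.

The 3-furyl member comes to a barrier of 11.5 kcal/mol in the gas phase, the trifluoromethoxy member to one of 9.5 kcal/mol: the trifluoromethoxy member has the lower one, by 2.0 kcal/mol.

In a conductor-like polarizable continuum model of toluene, the 3-furyl member has a barrier of 12.7 kcal/mol and the trifluoromethoxy member one of 11.1 kcal/mol: the trifluoromethoxy member has the lower one, by 1.6 kcal/mol.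

With the change of medium the 3-furyl member's barrier moves by +1.2 kcal/mol and the trifluoromethoxy member's by +1.6 kcal/mol; taken as the trifluoromethoxy member's barrier less the 3-furyl member's, the gap is -2.0 kcal/mol in the gas phase and -1.6 kcal/mol in the conductor-like model of toluene, a move of 0.4 kcal/mol.

With 420 pairs of 327 reactions of this class counted, a single barrier moves by a median of 1.2 kcal/mol, the gap of a pair by a median of 0.2 kcal/mol, signs left aside; eight of ten gaps keep within 0.5 kcal/mol; among the 226 pairs with a called gap in the gas phase the order is the same in the conductor-like model of toluene for 201, the other way round for none and too close to call for 25; the count holds this pair too.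

Should a further pair of this class come up, the gap in the conductor-like model of toluene is estimated as the gap in the gas phase, plus or minus 0.5 kcal/mol in eight cases of ten; a single barrier is another matter: its median move, 1.2 kcal/mol, is at least twice the gap's, 0.2 kcal/mol; none of these numbers says how accurate the continuum model is.

For this pair the gap's move is 0.4 kcal/mol: within the 0.5 kcal/mol of eight in ten; the order of the two holds, with the trifluoromethoxy member the lower in the gas phase as in the conductor-like model of toluene.

How often such an estimate holds was counted on some computed cases of the class; for further cases it may hold less often.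

B3LYP-D3(BJ)/def2-SVP puts the gas-phase barriers too low: on the same geometries ωB97M-V/def2-TZVP gives 17.9 kcal/mol for the 3-furyl member and 16.7 kcal/mol for the trifluoromethoxy member.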